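Which bonds have to be made and broken in `CC(=O)[N-:2][N+:1](C)=[CH2:9].C/[CH:5]=[CH:6]/[N+](=O)[O-]>>CC(=O)[N:2]1[N:1](C)[CH2:9][C@H:5](C)[C@H:6]1[N+](=O)[O-]`, and how high is the barrier of this step?

Two bonds have to be made: C9-C5 and N2-C6. The step drawn here, read from left to right, is a 1,3-dipolar cycloaddition of an azomethine imine to an alkene. Start with the azomethine imine on the left. Its reacting chain runs C9, N1, N2. C9 is a methylene end, joined to N1 by a double bond. N1 carries the positive formal charge and a methyl group. N2 carries the negative formal charge and an acetyl group, whose carbonyl carbon is bonded directly to N2. Now the alkene on the right, with its double bond between C5 and C6. C5 bears a methyl group and one hydrogen. C6 bears a nitro group and one hydrogen, and the methyl and nitro groups stand trans across the double bond as drawn.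

Five atoms react: C9, N1 and N2 from one molecule, C5 and C6 from the other. The methylene end C9 pairs with C5, the carbon bearing the methyl group, and N2 pairs with C6, the carbon bearing the nitro group. C9-N1 drops to a single bond, and C5-C6 drops to a single bond. The bonds inside the acetyl and nitro groups stay as drawn on both sides.

The product holds a new five-membered ring of N1, N2, C6, C5 and C9. The formal charges on N1 and N2 are gone, and those two atoms keep their methyl and acetyl groups. C9 is now a ring methylene, and C5 and C6 are stereocentres bearing the methyl and the nitro group.

Counted from the complex of the two partners: electronic energies, gas phase, geometries from B3LYP-D3(BJ)/def2-SVP throughout. From the separated molecules this step's barrier at B3LYP-D3(BJ)/def2-SVP reads 0.3 kcal/mol; they first bind to a complex 6.6 kcal/mol below them, and from that complex the barriers here are counted. One caution: in a basis of this size each partner borrows the other's basis functions once the two are close, which lowers the complex and the transition state by a few kcal/mol against the separated molecules (basis-set superposition). The barrier of this step: 6.9 kcal/mol at B3LYP-D3(BJ)/def2-SVP; 11.6 kcal/mol at ωB97M-V/def2-TZVP; the move, +4.7 kcal/mol. Eight of ten of the 133 steps of its class computed alike show a move between +2.5 kcal/mol and +4.4 kcal/mol, with a median of +3.7 kcal/mol: this step lies over the upper end of that span. A next step of this class computed alike: its barrier at B3LYP-D3(BJ)/def2-SVP plus the class's median, give or take 1.2 kcal/mol, is what to expect at ωB97M-V/def2-TZVP: it held in eight of ten or more of these steps. On this step itself 6.9 kcal/mol with the median added gives 10.6 kcal/mol, 1.0 kcal/mol from the 11.6 kcal/mol at ωB97M-V/def2-TZVP: within that allowance; that allowance is the span's longer side: a step can lie beyond the nearer end of the span and within the allowance; with nothing added the two barriers lie 4.7 kcal/mol apart; this step is itself among the 133 steps counted.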